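Two molecules stand side by side: `FC(F)(F)[C@H:1]1[CH2:8][C@H:9]2[CH:3]=[CH:6][C@@H:10]1[CH:5]=[CH:4]2` and `O=C([C@@H:1]1[CH2:8][C@H:9]2[CH:4]=[CH:5][C@@H:10]1[CH:6]=[CH:3]2)C(F)(F)F`. Each has the same bicyclic carbon frame. A ring of six carbons, C9, C3, C6, C10, C5 and C4, holds two double bonds, C3-C6 and C5-C4, and a two-carbon bridge of C1 and C8 spans C10 and C9. C8 is a methylene end. C1 carries the one group that differs: a trifluoromethyl group in one member, a trifluoroacetyl group in the other. Two bonds break, C10-C1 and C9-C8. The ring leaves as `c1ccccc1`, and C1-C8 rises to a double bond in the departing alkene. The changed group therefore sits directly on an atom that loses a bond.

What should that group do to the step? The forecaster reasoned that the comparison would rest on the group on C1. The forecaster expected the carbonyl of the trifluoroacetyl group to take up density arriving at C1 as C10-C1 stretched. It reasoned that the trifluoromethyl group would withdraw only inductively and would offer no pi system to accept that density. The forecaster expected the trifluoroacetyl member to have the lower barrier and named a definite gap between the two.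

Energies are given in electronic energy at ωB97M-V/def2-TZVP//B3LYP-D3(BJ)/def2-SVP in the gas phase, unless something else is named, and a barrier is counted from the reactant at its lowest located minimum. The blind forecast that the trifluoroacetyl member would have the lower barrier holds: the barrier in electronic energy above the reactant at its lowest located minimum at ωB97M-V/def2-TZVP//B3LYP-D3(BJ)/def2-SVP in the gas phase for the trifluoromethyl member, 35.1 kcal/mol, is higher than that for the trifluoroacetyl member, 26.8 kcal/mol. As to the size of the difference, the blind forecast of 3.0 kcal/mol for the gap by which the trifluoroacetyl member would lie below the other, both barriers taken in electronic energy above the reactant at its lowest located minimum at ωB97M-V/def2-TZVP//B3LYP-D3(BJ)/def2-SVP in the gas phase, came out 5.3 kcal/mol too small. In the calculation, the barrier in electronic energy above the reactant at its lowest located minimum at ωB97M-V/def2-TZVP//B3LYP-D3(BJ)/def2-SVP in the gas phase of the trifluoromethyl member lies 8.3 kcal/mol above that of the trifluoroacetyl member.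

What do the two transition states look like? The group sits on C1. The next bond to ask about is C10-C1. C10-C1 at the transition state of the trifluoromethyl member, 2.13 Å, is shorter than that bond at the transition state of the trifluoroacetyl member, 2.38 Å. What of C9-C8, the other bond that breaks? C9-C8 at the transition state of the trifluoroacetyl member, 1.81 Å, is shorter than that bond at the transition state of the trifluoromethyl member, 2.06 Å.

Now the bond orders, where by bond order is meant the Wiberg bond order in the IAO basis, at B3LYP-D3(BJ)/def2-SVP. How far have the two breaking bonds come? The mean share of their change in bond order that the two breaking bonds have made at the transition state of the trifluoroacetyl member, 49%, and that at the transition state of the trifluoromethyl member, 50%, are about the same. Each member has its own balance between them. At the transition state of the trifluoroacetyl member, C9-C8 is less advanced than C10-C1, while C10-C1 and C9-C8 are about equally far along at the transition state of the trifluoromethyl member. How evenly do the two bonds change across the step? The synchronicity at the transition state of the trifluoroacetyl member, 0.65, is smaller than that at the transition state of the trifluoromethyl member, 0.95. Along the reaction path, the transition state is central in both members.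

The remaining question concerns where the step ends, with the two products apart. The reaction energy in electronic energy between the separate, relaxed molecules of the two sides at ωB97M-V/def2-TZVP//B3LYP-D3(BJ)/def2-SVP in the gas phase for the trifluoroacetyl member, -0.7 kcal/mol, is lower than that for the trifluoromethyl member, 2.1 kcal/mol.

Which of the distances at the transition state goes with the barrier in this pair?

In this pair the lower barrier in electronic energy above the reactant at its lowest located minimum at ωB97M-V/def2-TZVP//B3LYP-D3(BJ)/def2-SVP in the gas phase goes with the shorter C9-C8 distance at the transition state.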